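`CC/[N:6]=[CH:1]/[N:3](C)[C:4](C)=O>>CC[N:6](/[CH:1]=[N:3]/C)[C:4](C)=O`

`CC/[N:6]=[C:1](\CC(=O)OC)[N:3](C)[C:4](C)=O>>CC[N:6](/[C:1](CC(=O)OC)=[N:3]/C)[C:4](C)=O`

As drawn, from left to right, either reaction is a 1,3-shift of an acyl group between the two nitrogens of an amidine.

Same in both: an amidine core, with N6 double-bonded to C1 and C1 single-bonded to N3. N6 carries an ethyl group. N3 carries a methyl group and an acetyl group, whose carbonyl carbon is C4. The bond changes are shared as well: C4-N6 forms and C4-N3 breaks, which passes the acetyl group from N3 to N6 with its own methyl and oxygen untouched. In the drawn product, N3-C1 rises to a double bond and C1-N6 drops to a single bond.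

The one change is the substituent on C1. In the hydrogen member, C1 bears a hydrogen atom. In the (methoxycarbonyl)methyl member, C1 bears a methylene carbon, and that carbon carries the ester group, a carbonyl with a methoxy group on it. C1 keeps its three neighbours; its bonds to N3 and N6 change order. The substituent therefore stands on the amidine carbon, right next to the two nitrogens that trade the acetyl group, and the ester group lies further off. Each product is an isomeric amidine: N6 holds the ethyl and acetyl groups, N3 holds its methyl group and is double-bonded to C1.

A gap is called only where it is larger than 1.0 kcal/mol; both members' barriers are counted from the reactant at its lowest located minimum; the barriers are told in electronic energy, all of them at B3LYP-D3(BJ)/def2-SVP; no structure is optimised anew in the solvent model: the geometries are the gas-phase ones.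

The barriers in the gas phase are 40.8 kcal/mol for the hydrogen member and 33.0 kcal/mol for the (methoxycarbonyl)methyl member: the (methoxycarbonyl)methyl member has the lower one, by 7.8 kcal/mol.

The hydrogen member's barrier stands at 38.7 kcal/mol and the (methoxycarbonyl)methyl member's at 30.2 kcal/mol in a conductor-like polarizable continuum model of acetonitrile, a gap of 8.5 kcal/mol with the (methoxycarbonyl)methyl member as the lower.

With the change of medium the hydrogen member's barrier moves by -2.1 kcal/mol and the (methoxycarbonyl)methyl member's by -2.8 kcal/mol: the gap (the (methoxycarbonyl)methyl member's barrier less the hydrogen member's) goes from -7.8 kcal/mol to -8.5 kcal/mol and so moves by 0.7 kcal/mol.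

With 71 pairs of 64 reactions of this class counted, by size, the median move is 2.1 kcal/mol for a barrier and 1.3 kcal/mol for a gap, and eight gaps of ten move by 1.9 kcal/mol or less; of the 50 pairs whose gap is called in the gas phase, the order is kept in the conductor-like model of acetonitrile by 39, turned round by 1 and too close to call for 10; this pair is one of those counted.

As for a further pair of this class, the estimate of the gap in the conductor-like model of acetonitrile is the gap in the gas phase, to within 1.9 kcal/mol in eight cases of ten; against a gap's 1.3 kcal/mol, a barrier's own median move is 2.1 kcal/mol: more, but not twice as much; what is counted is how the change of medium carries through a pair, not the error of the continuum model.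

Here the gap moves by 0.7 kcal/mol and so lies within the 1.9 kcal/mol that eight of ten keep; and the order stands: the lower barrier is the (methoxycarbonyl)methyl member's in the gas phase and in the conductor-like model of acetonitrile.

How often such an estimate holds was counted on some computed cases of the class; for further cases it may hold less often.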